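In `C[N:9]=[N+:7]=[N-:4].O=[N+]([O-])c1ccc([N:3]=[C:6]=O)cc1>>C[n:9]1[n:7][n:4][n:3](-c2ccc([N+](=O)[O-])cc2)[c:6]1=O`, which bonds change, and in what order do they do it?

Let us begin with what has to be made and what has to be broken. N9-C6 forms and N4-N3 forms: those are the two new bonds. No bond has to break outright: every atom on the left stands again on the right. In the drawing, two double bonds give way as well: N9-N7 drops to a single bond, and C6-N3 drops to a single bond.

Now read the two molecules slowly, atom by atom. In the azide `C[N:9]=[N+:7]=[N-:4]`, the methyl group stands on N9, N7 is the middle nitrogen with the formal plus charge, and N4 is the end nitrogen with the formal minus charge. In the isocyanate `O=[C:6]=[N:3]c1ccc([N+](=O)[O-])cc1`, N3 carries the nitrophenyl ring and is joined to C6, and C6 carries the oxygen. N9 binds C6 and N4 binds N3, so a five-membered ring closes through N9, N7, N4, N3 and C6. In `C[n:9]1[n:7][n:4][n:3](-c2ccc([N+](=O)[O-])cc2)[c:6]1=O` that ring holds the methyl group on N9, the nitrophenyl ring on N3 and the oxygen on C6. The step drawn here, read from left to right, is a 1,3-dipolar cycloaddition of an organic azide to an isocyanate.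

Some things remain open, and we take them one by one as we walk along the path toward the ring. Before any numbers, two conventions. Unless something else is named, barriers are counted from the complex of the two partners and given in electronic energy, in the gas phase, at B3LYP-D3(BJ)/def2-SVP. By bond order is meant the Wiberg bond order in the IAO basis, by charge the IAO charge.

Where on the path does the transition state lie? The transition state comes at 49% of the stretch of the path in which the bonds change. Now look at the pairs N9 with C6 and N4 with N3. 50% of the way along the stretch of the path in which the bonds change, the electronic energy at B3LYP-D3(BJ)/def2-SVP in the gas phase lies 20.5 kcal/mol above the complex of the two partners; N9-C6 measures 1.68 Å (bond order 0.61), N4-N3 measures 2.41 Å (0.18).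

How high is the climb to the transition state? The calculation gives a barrier that comes to 20.5 kcal/mol above the complex of the two partners, in electronic energy at B3LYP-D3(BJ)/def2-SVP in the gas phase. Beside it stands a barrier that comes to 21.8 kcal/mol above the complex of the two partners, in electronic energy at ωB97M-V/def2-TZVP//B3LYP-D3(BJ)/def2-SVP in the gas phase.

Is that transition state early or late? Early or late is judged here by the bond orders: on average the two forming bonds have come 34% of their way at the transition state (early under 40%, late over 60%), which makes it early; the place on the way, in per cent of the stretch, is a second measure.

And do N9-C6 and N4-N3 change together, or one after the other? Along the path N4-N3 lags behind N9-C6. N9-C6 is half changed at 46% of the stretch of the path in which the bonds change, and N4-N3 is half changed at 70% of that stretch. Along the path the bonds change in one stage.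

Stay with N9-C6 and N4-N3 and go on toward the ring. 98% of the way along the stretch of the path in which the bonds change, the electronic energy at B3LYP-D3(BJ)/def2-SVP in the gas phase lies 14.6 kcal/mol below the complex of the two partners; N9-C6 measures 1.40 Å (bond order 1.06), N4-N3 measures 1.51 Å (1.02). The path goes on beyond the point at 98% of that stretch: the energy there is still 10.5 kcal/mol above the minimum at the product end of the path. The step has a -25.1 kcal/mol reaction energy between the minima at the two ends of the path, in electronic energy at B3LYP-D3(BJ)/def2-SVP in the gas phase.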